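Start with the reaction as drawn, `COCC[C:9](=[O:2])[CH2:3][Si:7](C)(C)C>>COCC[C:9]([O:2][Si:7](C)(C)C)=[CH2:3]`. What sits on C9? It is a carbonyl carbon: O2 is double-bonded to it, C3 stands on one side, and on the other side a two-carbon chain ends in a methoxy group. And on C3? This atom is a methylene group standing between C9 and Si7, and Si7 carries three methyl groups, which makes it a trimethylsilyl group.

The step drawn here, read from left to right, is a 1,3-shift of a silyl group from carbon to oxygen.

What are the two molecules, then? On the left you have a ketone with the trimethylsilyl group on the carbon next to the carbonyl. On the right you have a silyl enol ether: C3 is now a terminal methylene group, doubly bonded to C9, and C9 bears O2, which in turn bears the silicon. Both molecules are isomers, with the same atoms in a new arrangement.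

Which bonds change? On the product side Si7-O2 forms, and Si7-C3 breaks. C3-C9 rises to a double bond. C9-O2 drops to a single bond. What do the two ends of the shift look like? C3 keeps two hydrogens and has C9 as its one heavy partner, while O2 now has two partners, C9 and Si7.

By reaction energy is meant the difference between the reactant and the product, each at its lowest located minimum; the geometries come from B3LYP-D3(BJ)/def2-SVP and stay the same at both levels; all energies are electronic energies in the gas phase. The reaction energy of this step is -2.9 kcal/mol at B3LYP-D3(BJ)/def2-SVP, -6.1 kcal/mol at ωB97M-V/def2-TZVP, a shift of -3.2 kcal/mol. For this class (203 counted steps), the median shift is -1.8 kcal/mol and eight of ten fall between -2.6 kcal/mol and -0.4 kcal/mol; this step, one of those counted, lies under that span. As to a further step of the class, its reaction energy at B3LYP-D3(BJ)/def2-SVP less 1.8 kcal/mol stands for the one at ωB97M-V/def2-TZVP, allowing 1.4 kcal/mol, as far as that span reaches from the median; it is the shift's spread that the margin measures: how near either level comes to the true value is another matter. For this step the rule yields -2.9 kcal/mol less 1.8 kcal/mol, that is -4.7 kcal/mol, against -6.1 kcal/mol at ωB97M-V/def2-TZVP, 1.4 kcal/mol away, inside the margin; a step beyond the span's end nearer the median can still lie inside the margin, which is the span's longer side.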